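Notes to self on this step: `[CH:9]#[N+:4][S-:6].C=CCOC(=O)[CH:2]=[CH2:1]>>C=CCOC(=O)[C@@H:2]1[CH:9]=[N:4][S:6][CH2:1]1`. The forecaster reasoned straight away that a reactive dipole facing this alkene should have a small gap between its frontier orbitals and those of the alkene, and that this should keep the barrier down.

The step drawn here, read from left to right, is a 1,3-dipolar cycloaddition of a nitrile sulfide to an alkene. Partner A is `[CH:9]#[N+:4][S-:6]`, which bears N4, S6 and C9, and partner B is `C=CCOC(=O)[CH:2]=[CH2:1]`, which bears C1 and C2.

Reading the drawing: in partner A, N4 sits in the middle of the chain, with a triple bond to C9 and a single bond to S6. N4 has the formal plus charge and S6 the formal minus charge. C9 carries one hydrogen. In partner B, the ester group stands on C2, and C1 is the methylene end of the double bond C2-C1. The second double bond, at the far end of the ester chain, stays untouched as drawn. Two bonds form, C9-C2 and S6-C1. In the product, C9-N4 is drawn as a double bond and C2-C1 as a single bond. Going around the product ring: C2 to C9, C9 to N4, N4 to S6, S6 to C1, and C1 back to C2. The ring as drawn is five-membered.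

Back to the forecast for the lengths. The forecaster reasoned that C9-C2 joins two small atoms with the better orbital match at C2 (a mistake, since the ester puts the alkene's larger LUMO coefficient on C1), and that this bond should be the more advanced. S6-C1 was expected to trail, with a large sulfur atom and a more loosely bound end. The forecaster concluded that a step trading weaker pi bonds for two strong sigma bonds should release a lot of energy, and that its transition state should lie early on the path. The forecaster pictured an alkene still nearly planar and a dipole only slightly bent at that point.

Now the calculation, starting with energies. Barriers are counted from the separated molecules; unless something else is named they are given in electronic energy, in the gas phase, at ωB97M-V/def2-TZVP//B3LYP-D3(BJ)/def2-SVP. How high is the climb? The calculation arrives at a barrier in electronic energy above the separated molecules at ωB97M-V/def2-TZVP//B3LYP-D3(BJ)/def2-SVP in the gas phase that comes to 4.9 kcal/mol. The blind forecast of 9.5 kcal/mol for the barrier in electronic energy above the separated molecules at ωB97M-V/def2-TZVP//B3LYP-D3(BJ)/def2-SVP in the gas phase came out 4.6 kcal/mol too high.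

The step as a whole comes with a reaction energy in electronic energy between the separate, relaxed molecules of the two sides at ωB97M-V/def2-TZVP//B3LYP-D3(BJ)/def2-SVP in the gas phase that comes to -51.8 kcal/mol.

Next, the two partners at the saddle point. The electronic distortion energy of partner A at B3LYP-D3(BJ)/def2-SVP in the gas phase, 13.0 kcal/mol, is larger than that of partner B, 4.1 kcal/mol. Against that stands an electronic interaction energy of -16.5 kcal/mol between the two distorted partners at the transition state at B3LYP-D3(BJ)/def2-SVP in the gas phase.

On to the orbitals of the separate partners, where the calculation has the HOMO of partner A at -6.3 eV at B3LYP-D3(BJ)/def2-SVP and the LUMO of partner B at -1.4 eV at B3LYP-D3(BJ)/def2-SVP. The gap from the HOMO of partner B to the LUMO of partner A at B3LYP-D3(BJ)/def2-SVP, 6.7 eV, is larger than the gap from the HOMO of partner A to the LUMO of partner B at B3LYP-D3(BJ)/def2-SVP, 4.9 eV.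

A note for everything that comes next: bond orders are Wiberg bond orders in the IAO basis and charges are IAO charges, at B3LYP-D3(BJ)/def2-SVP. What happens to the charge between the partners? Partner A has given up 0.08 e of charge at the transition state, and partner B has taken up 0.08 e of charge at the transition state. At S6 the path shows a charge of -0.10 e on S6 at the reactant end of the path and then a charge of 0.07 e on S6 at the transition state.

Now the saddle point itself. Along the path the bonds change in one stage. What do the two new bonds look like there? The optimised structure has a C9-C2 distance of 2.29 Å at the transition state. The forecast of 2.20 Å for C9-C2 came out 0.09 Å too short, which counts as a hit.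

The sulfur end of the ring closure comes next, with an S6-C1 distance of 2.66 Å. The forecast of 2.55 Å for S6-C1 came out 0.11 Å too short, which counts as a hit.

For reference, the finished ring has a C9-C2 distance of 1.53 Å at the product end of the path and an S6-C1 distance of 1.86 Å.

How far have the bonds come? The two forming bonds show a bond order of 0.25 for C9-C2 at the transition state and a bond order of 0.31 for S6-C1. Beside them stand a bond order of 2.26 for C9-N4 and a bond order of 1.60 for C2-C1. C9-C2 has made 25% of its change in bond order, and S6-C1 has made 31% of its change in bond order. By this measure, the forecast that C9-C2 would be the more advanced and S6-C1 would trail does not hold. On average the two forming bonds stand at 28% of their change in bond order, with a synchronicity of 0.90 at the transition state. The blind forecast that the transition state would be early holds: the transition state is early.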